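In `C[C:4]1=[N:2][C:9](=O)[N:5](C)C1>>C[C:4]1([N:2]=[C:9]=O)C[N:5]1C`, the bond to be made is N5-C4 and the bond to be broken is N5-C9. This step is classed by the bonds that change in it: a carbon-nitrogen bond forms, a carbon-nitrogen bond breaks, a carbon-nitrogen single bond becomes a double bond and a carbon-nitrogen double bond becomes a single bond; the other members are steps that start from one molecule, taken from a public data set and computed anew, that share this pattern. Membership goes by the changing bonds and by which of them share an atom, not by what else the molecule bears; the largest member has 10 non-hydrogen atoms.

The reactant is a five-membered ring of C4, N2, C9, N5 and one methylene carbon. C4 carries a methyl group and is double-bonded to N2. N2 has no substituent beyond its two ring neighbours, C4 and C9. C9 is a carbonyl carbon, with its oxygen outside the ring, and it stands between N2 and N5. N5 carries a methyl group and has single bonds to C9 and the methylene carbon. C4 and N5 are both bonded to that methylene carbon, so the new bond spans this one carbon. C4-N2 drops to a single bond, and C9-N2 rises to a double bond. At the saddle point the reacting atoms N5, C4, N2 and C9 form a ring of four atoms. The product holds a new three-membered ring, an aziridine, made up of C4, N5 and the methylene carbon. C4 now has four single bonds: to the methyl group, the methylene carbon, N5 and N2. N2, C9 and the oxygen now form an isocyanate group on C4.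

Electronic energies in the gas phase, barriers from the minimum at the reactant end of the path; both levels on geometries from B3LYP-D3(BJ)/def2-SVP. -0.2 kcal/mol: by so much this step's barrier moves from B3LYP/def2-SVP, 67.5 kcal/mol, to B3LYP-D3(BJ)/def2-SVP, 67.3 kcal/mol. Of its class 116 steps are computed alike: for them that move has a median of -0.7 kcal/mol, and eight of ten lie between -2.3 kcal/mol and 0.0 kcal/mol: this step lies inside that span. The class's median move, -0.7 kcal/mol, is smaller than the allowance, so it is the allowance that counts; for a next step computed alike expect the barrier at B3LYP-D3(BJ)/def2-SVP within 1.6 kcal/mol of its barrier at B3LYP/def2-SVP plus the class's median: of the steps counted, eight of ten or more bear that out. This step's own barriers, 67.5 kcal/mol at B3LYP/def2-SVP and 67.3 kcal/mol at B3LYP-D3(BJ)/def2-SVP, differ by 0.2 kcal/mol; the sum with the median, 66.8 kcal/mol, is 0.5 kcal/mol off, within the allowance; here the barrier at B3LYP/def2-SVP taken as it is lies nearer than the sum. This step is one of the 116 steps counted.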